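`CCC[N-:5]/[N+:8](C)=[N:9]/C.Cl[C:7]#[CH:1]`

Read from the drawing, a propyl group sits on N5, a methyl group on N8 and another on N9, while a chlorine atom sits on C7 and a hydrogen on C1, in the step `CCC[N-:5]/[N+:8](C)=[N:9]/C.Cl[C:7]#[CH:1]>>CCC[N:5]1[N:8](C)[N:9](C)[C:7](Cl)=[CH:1]1`. As drawn, from left to right, this step is a 1,3-dipolar cycloaddition of an azimine to an alkyne. The azimine `CCC[N-:5]/[N+:8](C)=[N:9]/C` is an open chain of three nitrogen atoms, N5, N8 and N9. N5 carries the formal negative charge and N8 the formal positive charge, and N8 is drawn with a double bond to N9 and a single bond to N5. The alkyne `[CH:1]#[C:7]Cl` joins C7 and C1 by a triple bond. Two bonds form: N9-C7 is one new bond and N5-C1 is the other. N9-N8 drops to a single bond. C7-C1 is drawn as a double bond in the product `CCC[N:5]1[CH:1]=[C:7](Cl)[N:9](C)[N:8]1C`. That product is a five-membered ring of N5, N8, N9, C7 and C1, drawn with no formal charge, and each of its three nitrogen atoms has three single bonds. The zero of every barrier is the separated molecules; the structures are the gas-phase ones throughout, and a solvent model is laid on them in single-point calculations; every barrier here is an electronic energy at B3LYP-D3(BJ)/def2-SVP. The barrier of this step is 14.9 kcal/mol in a conductor-like polarizable continuum model of acetonitrile, 13.5 kcal/mol in the SMD (solvation model based on density) continuum model of acetonitrile: a change of -1.4 kcal/mol. Looking at all 418 counted steps of this class, the barrier shifts by a median of -1.0 kcal/mol, in eight of ten steps by -1.5 kcal/mol to -0.5 kcal/mol; this step is one of the counted; it lies within that span. With a further step of the class in view, to get the barrier in the SMD model of acetonitrile, take 1.0 kcal/mol off the one in the conductor-like model of acetonitrile, plus or minus 0.5 kcal/mol, the span's greatest distance from the median; the margin tells how well the one model's barrier can stand in for the other's, nothing on either model's accuracy. On the present step 14.9 kcal/mol less 1.0 kcal/mol comes out at 13.9 kcal/mol, beside 13.5 kcal/mol computed in the SMD model of acetonitrile; the gap, 0.4 kcal/mol, lies inside the margin; had nothing been taken off, 1.4 kcal/mol would lie between the two.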